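`CO[C:5]1=[CH:7][C:6](=O)[C@H:9]1CC#N`

The methoxy group sits on C5, and the cyanomethyl group sits on C9. C5 and C9 are neighbours in `CO[C:5]1=[CH:7][C:6](=O)[C@H:9]1CC#N`. C7 carries one hydrogen and is joined to C5 by the ring double bond. C6 is the ketone carbon, bonded to C7 and to C9. C9 also carries one hydrogen. The ring as drawn has four atoms.

Which bonds change when this ring opens? C6-C9 breaks. C6-C7 rises to a double bond, and C5-C9 rises to a double bond, while C7-C5 drops to a single bond. The oxygen stays on C6, and the chain from C5 through C7 to C6 ends as a ketene.

Where do the two paths part, if the bonds are the same? They part by name. One is the Z-alkene path, `CO[C:5]1=[CH:7][C:6](=O)[C@H:9]1CC#N>>CO/[C:5]([CH:7]=[C:6]=O)=[CH:9]\CC#N`; the other is the E-alkene path, `CO[C:5]1=[CH:7][C:6](=O)[C@@H:9]1CC#N>>CO/[C:5]([CH:7]=[C:6]=O)=[CH:9]/CC#N`. Their reactants are drawn as mirror images, with opposite configuration at C9, but either enantiomer can take either path. In the Z-alkene `CO/[C:5]([CH:7]=[C:6]=O)=[CH:9]\CC#N` the cyanomethyl group stands on the same side of C5-C9 as the methoxy group. In the E-alkene `CO/[C:5]([CH:7]=[C:6]=O)=[CH:9]/CC#N` it stands on the same side as C7.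

What would the structures alone lead one to think? The forecaster reasoned that the opening would be conrotatory and that the paths would differ in the sense of rotation at C9. It reasoned that the cyanomethyl group would turn inward on the way to the E-alkene and outward on the way to the Z-alkene. The forecaster judged that the cyanomethyl group would act as a plain alkyl substituent, with its cyano group too remote to favour the inward turn. The forecaster expected that an inward-turning group would swing past C5 and the forming ketene unit, and that an outward-turning group would move into open space. The forecaster expected that the Z-alkene path would have the lower barrier, and it guessed the size of the gap.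

The level is ωB97M-V/def2-TZVP//B3LYP-D3(BJ)/def2-SVP in the gas phase and the energies are given in electronic energy, unless something else is named; a barrier is counted from the reactant at its lowest located minimum. On the ordering of the two barriers, the blind forecast that the Z-alkene path would have the lower barrier holds: the barrier in electronic energy above the reactant at its lowest located minimum at ωB97M-V/def2-TZVP//B3LYP-D3(BJ)/def2-SVP in the gas phase on the E-alkene path, 30.3 kcal/mol, is higher than that on the Z-alkene path, 26.7 kcal/mol. The blind forecast of 3.0 kcal/mol for the gap by which the Z-alkene path would lie below the other, both barriers taken in electronic energy above the reactant at its lowest located minimum at ωB97M-V/def2-TZVP//B3LYP-D3(BJ)/def2-SVP in the gas phase, came out 0.6 kcal/mol too small, which counts as a hit.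

What does the calculation say of the two paths side by side? The barrier in electronic energy above the reactant at its lowest located minimum at ωB97M-V/def2-TZVP//B3LYP-D3(BJ)/def2-SVP in the gas phase of the Z-alkene path lies 3.6 kcal/mol below that of the E-alkene path. The Z-alkene path is favoured over the E-alkene path, of the paths computed.

The transition states are next, and with them the question of how far each opening has come; here bond orders are Wiberg bond orders in the IAO basis, at B3LYP-D3(BJ)/def2-SVP. The calculation finds C6-C9 measuring 2.16 Å at the Z-alkene transition state, and the Z-alkene transition state is central. The optimised saddle point of the other path has C6-C9 measuring 2.19 Å at the E-alkene transition state, and the E-alkene transition state is late.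

And the two sides of each opening? The reaction energy in electronic energy between the separate, relaxed molecules of the two sides at ωB97M-V/def2-TZVP//B3LYP-D3(BJ)/def2-SVP in the gas phase on the E-alkene path, 4.4 kcal/mol, is lower than that on the Z-alkene path, 7.0 kcal/mol.

How far do the barriers hang on the level of theory? The barrier in electronic energy above the reactant at its lowest located minimum at B3LYP-D3(BJ)/def2-SVP in the gas phase on the Z-alkene path, 23.3 kcal/mol, is lower than that on the E-alkene path, 27.2 kcal/mol.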